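`COc1cccc([C@@H:1]([CH3:6])[O:5][CH:4]=[O:3])c1`

Start with the ring of six reacting atoms at the saddle point, running C1, C6, H6, O3, C4, O5 and back to C1, and keep it in view as you read the reaction as drawn: `COc1cccc([C@@H:1]([CH3:6])[O:5][CH:4]=[O:3])c1>>COc1cccc([CH:1]=[CH2:6])c1.[O:5]=[CH:4][OH:3]`. The step drawn here, read from left to right, is an ester pyrolysis (syn elimination of an acid from a carboxylic or carbonic ester).

What do you have on the left? The reactant, `COc1cccc([C@@H:1]([CH3:6])[O:5][CH:4]=[O:3])c1`, is a formate ester of a secondary benzylic alcohol. C1 is the carbon that bears the ester oxygen O5. It also bears one hydrogen, the methyl carbon C6 and an aryl ring, and with these four different groups it is a stereocentre, drawn with one definite configuration. That aryl ring is a benzene ring with a methoxy group, and one ring carbon stands between the carbon bearing the methoxy group and the carbon bearing C1.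

What sits at C6? Three hydrogens, and H6 is one of them. Now look at the ester group: O5 is joined to C1 and to C4, C4 bears one hydrogen, and a double bond joins C4 to the carbonyl oxygen O3.

Which bonds change? Name them atom by atom. H6-C6 breaks and H6-O3 forms, which places the hydrogen from the methyl carbon on the carbonyl oxygen. C1-O5 breaks, and that parts the molecule in two. C6-C1 rises to a double bond: C1 now bears its hydrogen and the aryl ring, C6 bears two hydrogens, and this new vinyl group makes `[CH2:6]=[CH:1]c1cccc(OC)c1`, a methoxystyrene. O5-C4 rises to a double bond and C4-O3 drops to a single bond: O5 is now the carbonyl oxygen, O3 bears the former H6, and the fragment is formic acid, `O=CO`.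

And outside the reacting atoms? The aryl ring, its methoxy group and the hydrogen on C4 are drawn the same on both sides.

In this class one molecule passes through the saddle point; level, geometries and harmonic frequencies: B3LYP-D3(BJ)/def2-SVP; an ideal gas, 298.15 K, 1 atm; barriers count from the reactant at its lowest located minimum. The Gibbs free energy of activation is the electronic barrier plus the changes in zero-point energy and thermal enthalpy, plus the entropy term, which is minus the temperature times the change in entropy. The barrier goes from 42.8 kcal/mol in electronic energy to 37.5 kcal/mol in free energy: by -5.3 kcal/mol. The entropy term alone comes to -0.9 kcal/mol: a single molecule keeps its translation and nearly all its rotation on the way to the saddle point. In the 208 reactions counted for this class the median correction is -4.8 kcal/mol, four in five from -5.8 kcal/mol to -3.8 kcal/mol; here it lies inside that range. Taking 4.8 kcal/mol off the electronic barrier of each of these reactions gave the one in free energy to within 1.0 kcal/mol in at least four cases in five: the margin to keep. Here: 38.0 kcal/mol with the median correction, 37.5 kcal/mol by the calculation: 0.5 kcal/mol apart, inside the margin.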